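Student: How close can somebody get to the transition state of this ammonia loss by looking at the structures alone?

Let me begin with what the forecaster could see, and what it had no access to. It saw the drawn reactant `C[CH:7]([NH2:5])[NH:4][CH2:6]O`, the two products `C[CH-:7]/[NH+:4]=[CH:6]\O` and `[NH3:5]`, and the bonds that change. It saw no energy, no length and no bond order from the calculation. As drawn, C7 carries a methyl group and the amino nitrogen N5, and N4 joins C7 to C6, which carries the hydroxyl group and H6. C7-N5 breaks, C6-H6 breaks, and N5-H6 forms, so that N5 departs as ammonia. What stays behind is drawn with a negative formal charge on C7 and a positive one on N4.

From that much, the forecaster reasoned that H6 would have to bridge two atoms held close in a small cyclic arrangement through N4. It thought that the bent transfer angle would make the hydrogen motion costly. The forecaster judged that a charge-separated fragment beside free ammonia should lie high above the neutral reactant when no medium surrounds it. It reasoned that such a climb should push the transition state toward the product side. On the lengths, it expected C7-N5 to be greatly stretched there, and it expected H6 to sit closer to N5 than to C6, with C6-H6 stretched to a lesser degree. The forecaster concluded that the costly transfer and the high-lying product would combine into a demanding barrier.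

Now to the geometry of the optimised saddle point, bond by bond. The bond to the departing nitrogen starts with C7-N5 at 1.47 Å at the reactant end of the path, and the saddle point has C7-N5 at 2.04 Å at the transition state. For this bond, the forecast of 2.10 Å for C7-N5 is 0.06 Å longer than the calculated value and counts as a hit. The bond from carbon to the migrating hydrogen begins with C6-H6 at 1.10 Å at the reactant end of the path and reaches C6-H6 at 1.73 Å at the transition state. The forecast of 1.40 Å for C6-H6 is 0.33 Å shorter than the calculated value. The new bond to nitrogen appears as N5-H6 at 1.13 Å, against N5-H6 at 1.02 Å at the product end of the path.

Lengths are one way to ask how far each bond has come; bond orders are another. A word on terms: by bond order is meant the Wiberg bond order in the IAO basis, by charge the IAO charge, at B3LYP-D3(BJ)/def2-SVP. On that scale C7-N5 has covered 60% of the way to its product bond order at the transition state, and C6-H6 has covered 71% of the way to its product bond order. For the third bond, N5-H6 has covered 69% of the way to its product bond order. Over all of them, the three forming and breaking bonds have made 67% of their change in bond order on average. As to where the saddle point lies on the path, the blind forecast that the transition state would be late holds: the saddle point is late.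

The motion across the saddle point has a single imaginary frequency of 662i cm-1, and within it C6-H6 makes up 63% of the stretching of the three forming and breaking bonds in the imaginary mode.

That leaves the energies, and here a convention is needed: energies are given in electronic energy at ωB97M-V/def2-TZVP//B3LYP-D3(BJ)/def2-SVP in the gas phase, unless something else is named, and a barrier is counted from the minimum at the reactant end of the path. The two ends of the path are separated by a 51.6 kcal/mol reaction energy in electronic energy between the minima at the two ends of the path at ωB97M-V/def2-TZVP//B3LYP-D3(BJ)/def2-SVP in the gas phase. The climb to the saddle point is found as a barrier in electronic energy above the minimum at the reactant end of the path at ωB97M-V/def2-TZVP//B3LYP-D3(BJ)/def2-SVP in the gas phase that comes to 76.2 kcal/mol. Concerning its height, the blind forecast of 52.0 kcal/mol for the barrier in electronic energy above the minimum at the reactant end of the path at ωB97M-V/def2-TZVP//B3LYP-D3(BJ)/def2-SVP in the gas phase lies 24.2 kcal/mol under the calculated value.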